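Notes on one step, for later: `F/[CH:5]=[CH:1]/[CH:8]=[CH2:4].Fc1cc(F)cc(C[CH:7]=[O:3])c1>>Fc1cc(F)cc(C[C@@H:7]2[C@@H:5](F)[CH:1]=[CH:8][CH2:4][O:3]2)c1`.

The forecaster thought straight away that a plain aldehyde carbonyl would be a poor reactant in a neutral addition with no catalyst.

The step drawn here, read from left to right, is a hetero-Diels-Alder reaction of a diene with a heterodienophile. Partner A is `[CH2:4]=[CH:8]/[CH:1]=[CH:5]/F`, which bears C1, C4, C5 and C8, and partner B is `[O:3]=[CH:7]Cc1cc(F)cc(F)c1`, which bears O3 and C7.

Reading the drawing atom by atom: C5 is the diene end that carries the fluorine, and C4 is the bare methylene end. C1 and C8 are the two inner carbons of the diene. C7 is the aldehyde carbon and O3 is its oxygen, and C7 also carries a methylene group joined to a difluorophenyl ring. Two bonds form, C5-C7 and C4-O3, and they close a ring of six atoms in the product: O3, C4, C8, C1, C5 and C7. C1-C8 rises to a double bond. C5-C1 and C8-C4 each drop to a single bond, and C7-O3 drops to a single bond as well. In the product the fluorine sits on C5 and the arylmethyl group sits on C7, so these two substituents end up on neighbouring ring carbons.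

Back to the forecast, with the drawing in hand. The forecaster reasoned that the carbon-oxygen double bond would be strong and polarised. It reasoned that the fluorine on the diene would pull down the occupied frontier orbital somewhat, and that the electronic match would be mediocre. The forecaster assumed that the arylmethyl group would offer the aldehyde no activating conjugation. It argued that a free-energy barrier counted from separated molecules would also have to pay for bringing two molecules together. All of these costs were expected to land on the barrier.

For the geometry, the forecaster expected C5-C7 to be the shorter contact at the transition state, since it took the fluorine-bearing end and the electrophilic carbonyl carbon for the better-matched ends, a premise that is probably mistaken, as π donation from fluorine should make C4 the more nucleophilic end of the diene. The forecaster expected C4-O3 to trail, with O3 still at a distance from C4. It reasoned that both forming bonds would stay short of their product values at the transition state. It concluded that the transition state would be central, roughly midway along the path.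

Now the calculation, starting with the geometry. For the carbon-carbon bond, the optimised structures have C5-C7 measuring 1.53 Å at the product end of the path and C5-C7 measuring 2.05 Å at the transition state. The forecast of 2.02 Å for C5-C7 proved 0.03 Å too short, which counts as a hit.

On the oxygen side there is C4-O3 measuring 1.41 Å at the product end of the path, and then C4-O3 measuring 2.03 Å at the transition state. The forecast of 2.40 Å for C4-O3 proved 0.37 Å too long.

Next the electrons. Charges are IAO charges and bond orders are Wiberg bond orders in the IAO basis, at B3LYP-D3(BJ)/def2-SVP. Of the two forming bonds, the bond order of C5-C7 at the transition state, 0.45, is larger than that of C4-O3, 0.35. The diene frame at the saddle point shows C1-C8 with a bond order of 1.42 at the transition state, C5-C1 with a bond order of 1.38 and C8-C4 with a bond order of 1.47. The old carbonyl has C7-O3 with a bond order of 1.44. Charges go atom by atom. On the methylene end of the diene the calculation has a charge of -0.28 e on C4 at the reactant end of the path and then a charge of -0.13 e on C4 at the transition state. The oxygen shows a charge of -0.38 e on O3 at the reactant end of the path and then a charge of -0.44 e on O3 at the transition state.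

Along the path the bonds change in one stage. How far along is the step? C5-C7 has covered 46% of the way to its product bond order at the transition state, and C4-O3 has covered 36% of the way to its product bond order. On average the two forming bonds stand at 41% of their change in bond order. Where does that put the transition state? The blind forecast that the transition state would be central holds: this is a central transition state.

Now the energies. Unless the sentence names something else, read every energy as free energy (low modes after Grimme, 1 M) at PBE0-D3(BJ)/def2-SVP on geometries from B3LYP-D3(BJ)/def2-SVP in the gas phase and every barrier as measured from the separated molecules. For the frontier orbitals of the separate molecules, the gap from the HOMO of partner A to the LUMO of partner B at B3LYP-D3(BJ)/def2-SVP, 5.5 eV, is smaller than the gap from the HOMO of partner B to the LUMO of partner A at B3LYP-D3(BJ)/def2-SVP, 6.0 eV. Between the two ends of the step the calculation has a reaction energy of -18.2 kcal/mol in free energy (low modes after Grimme, 1 M) between the separate, relaxed molecules of the two sides at PBE0-D3(BJ)/def2-SVP//B3LYP-D3(BJ)/def2-SVP in the gas phase.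

Reaching the saddle point costs both molecules distortion, and the electronic distortion energy of partner B at B3LYP-D3(BJ)/def2-SVP in the gas phase, 13.7 kcal/mol, is smaller than that of partner A, 26.7 kcal/mol. Against that stands an electronic interaction energy of -22.3 kcal/mol between the two distorted partners at the transition state at B3LYP-D3(BJ)/def2-SVP in the gas phase. On the electronic side the calculation has a barrier that comes to 18.0 kcal/mol in electronic energy above the separated molecules at B3LYP-D3(BJ)/def2-SVP in the gas phase. The last number here is a barrier that comes to 31.6 kcal/mol in free energy (low modes after Grimme, 1 M) above the separated molecules at PBE0-D3(BJ)/def2-SVP//B3LYP-D3(BJ)/def2-SVP in the gas phase. The blind forecast of 33.0 kcal/mol for the barrier in free energy (low modes after Grimme, 1 M) above the separated molecules at PBE0-D3(BJ)/def2-SVP//B3LYP-D3(BJ)/def2-SVP in the gas phase proved 1.4 kcal/mol too high, which counts as a hit.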